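Let us put the step on the board: `C/[CH:2]=[CH:3]\[CH:8]=[CH2:6].FC(F)(F)c1cccc([CH:9]=[O:1])c1>>C[C@@H:2]1[CH:3]=[CH:8][CH2:6][O:1][C@@H:9]1c1cccc(C(F)(F)F)c1`. We begin with what sits on the reacting atoms. C2 carries a methyl group, C6 is a bare methylene end, and C3 and C8 lie between them. C9 is the aldehyde carbon, with O1 as its oxygen, and it bears an aryl ring with a trifluoromethyl group at the meta position. C2-C9 forms and C6-O1 forms. C2-C3 drops to a single bond, C8-C6 drops to a single bond, C9-O1 drops to a single bond, and C3-C8 rises to a double bond. The step drawn here, read from left to right, is a hetero-Diels-Alder reaction of a diene with a heterodienophile. At the transition state the reacting atoms form a ring of six atoms, in the exo shape.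

From the structures one would expect a carbonyl to be a poor partner next to an alkene. The forecaster reasoned that the carbon-oxygen pi bond was strong and that the orbital match with an unactivated hydrocarbon diene was modest. The trifluoromethyl group should help somewhat by lowering the acceptor orbital of the carbonyl. The methyl group on the cis double bond would add energy on the way to the cyclic geometry. The forecaster reasoned that two pi bonds were traded for two sigma bonds. It expected the strong carbonyl pi bond and the aryl conjugation to be costly losses. It thought the neighbouring methyl and aryl groups on the new ring would cost energy as well. The step should still run downhill.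

Before we write any height on the board, we fix the convention: unless something else is named, barriers are counted from the separated molecules and given in electronic energy, in the gas phase, at ωB97M-V/def2-TZVP//B3LYP-D3(BJ)/def2-SVP. The calculation gives a barrier of 30.7 kcal/mol in electronic energy above the separated molecules at ωB97M-V/def2-TZVP//B3LYP-D3(BJ)/def2-SVP in the gas phase. The blind forecast of 30.0 kcal/mol for the barrier in electronic energy above the separated molecules at ωB97M-V/def2-TZVP//B3LYP-D3(BJ)/def2-SVP in the gas phase lies 0.7 kcal/mol under the calculated value and counts as a hit.

Now the starting point of the count. The same saddle point, seen from the second zero, has a barrier of 33.8 kcal/mol in electronic energy above the complex of the two partners at ωB97M-V/def2-TZVP//B3LYP-D3(BJ)/def2-SVP in the gas phase. We can also ask how far apart the two zeros lie. Counted from the complex of the two partners the barrier in electronic energy at B3LYP-D3(BJ)/def2-SVP in the gas phase is 4.3 kcal/mol higher than counted from the separated molecules. One caution: in a basis of this size each partner borrows the other's basis functions once the two are close, which lowers the complex and the transition state by a few kcal/mol against the separated molecules (basis-set superposition).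

Next we keep the geometries and change the method. Side by side, on the geometries optimised at B3LYP-D3(BJ)/def2-SVP, the saddle point's and those of the minima on both sides, the barrier in electronic energy above the separated molecules in the gas phase comes to 25.5 kcal/mol at B3LYP-D3(BJ)/def2-SVP, 28.6 kcal/mol at M06-2X/6-311+G(d,p), 31.0 kcal/mol at ωB97X-D/6-311+G(d,p) and 30.7 kcal/mol at ωB97M-V/def2-TZVP. Read as a shift, with B3LYP-D3(BJ)/def2-SVP as the reference, M06-2X/6-311+G(d,p)//B3LYP-D3(BJ)/def2-SVP gives a barrier, counted from the separated molecules, that is 3.1 kcal/mol higher, in electronic energy in the gas phase. In the same way, with B3LYP-D3(BJ)/def2-SVP as the reference, ωB97X-D/6-311+G(d,p)//B3LYP-D3(BJ)/def2-SVP gives a barrier, counted from the separated molecules, that is 5.5 kcal/mol higher, in electronic energy in the gas phase.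

We swap the medium last. At B3LYP-D3(BJ)/def2-SVP, in electronic energy, a conductor-like polarizable continuum model of acetonitrile in place of the gas phase raises the barrier, counted from the separated molecules, by 1.8 kcal/mol. Alongside it, at B3LYP-D3(BJ)/def2-SVP, in electronic energy, the SMD (solvation model based on density) continuum model of acetonitrile in place of the gas phase raises the barrier, counted from the separated molecules, by 1.7 kcal/mol. For the other solvent, at B3LYP-D3(BJ)/def2-SVP, in electronic energy, a conductor-like polarizable continuum model of toluene in place of the gas phase moves the barrier, counted from the separated molecules, by 1.0 kcal/mol: the two values count as about the same. Its companion entry is this: at B3LYP-D3(BJ)/def2-SVP, in electronic energy, the SMD (solvation model based on density) continuum model of toluene in place of the gas phase raises the barrier, counted from the separated molecules, by 1.4 kcal/mol.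

That leaves where the step leads. The step has a reaction energy that comes to -25.3 kcal/mol in electronic energy between the separate, relaxed molecules of the two sides at ωB97M-V/def2-TZVP//B3LYP-D3(BJ)/def2-SVP in the gas phase. The blind forecast of -20.0 kcal/mol for the reaction energy in electronic energy between the separate, relaxed molecules of the two sides at ωB97M-V/def2-TZVP//B3LYP-D3(BJ)/def2-SVP in the gas phase lies 5.3 kcal/mol over the calculated value. The path has a reaction energy that comes to -22.1 kcal/mol in electronic energy between the minima at the two ends of the path at ωB97M-V/def2-TZVP//B3LYP-D3(BJ)/def2-SVP in the gas phase. We also have a reaction energy that comes to -18.3 kcal/mol in electronic energy between the minima at the two ends of the path at B3LYP-D3(BJ)/def2-SVP in the gas phase.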